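The bonds to be made and the bonds to be reworked can be read from the labels of `Fc1ccccc1[C:10]([CH:2]=[C:9]=[O:6])=[O:8].C[C:1]#[C:4]C>>C[c:1]1[o:8][c:10](-c2ccccc2F)[cH:2][c:9](=[O:6])[c:4]1C`. O8-C1 and C9-C4 are the two new bonds. No bond breaks outright, and the rest of the work is a change of bond order. C1-C4 drops to a double bond, having started as the triple bond of the alkyne. C2-C9 drops to a single bond. O8-C10 drops to a single bond as well, and C10-C2 rises to a double bond.

Take the partners one at a time, the way I would look at them when planning a synthesis. The left-hand one, `[O:6]=[C:9]=[CH:2][C:10](=[O:8])c1ccccc1F`, is an acylketene. Its ketene unit runs O6, C9, C2; C2 carries one hydrogen and the carbonyl carbon C10; and C10 holds O8 and a fluorophenyl ring with the fluorine ortho to the point of attachment. The other partner, the alkyne `C[C:1]#[C:4]C`, is plain and symmetrical: C1 and C4 each carry one methyl group and nothing else.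

Now walk round the atoms. O8 takes C1 as a new neighbour, and C9 takes C4. The four-atom chain O8, C10, C2, C9 and the two-atom unit C1, C4 thereby close up into one ring. The product, `C[c:1]1[o:8][c:10](-c2ccccc2F)[cH:2][c:9](=[O:6])[c:4]1C`, is a six-membered pyranone ring, and its atoms run O8, C1, C4, C9, C2, C10 in that order. O8 starts as a carbonyl oxygen and ends as the ring oxygen, bound to two carbons. O6 stays on C9, drawn with a double bond on both sides of the arrow, and it ends as the ring ketone. The drawn double bonds of the product are C1-C4 and C10-C2, with C9 between them. The methyl groups stay on C1 and C4, and the fluorophenyl ring stays on C10.

All of this belongs to a single reaction step, with one saddle point between the complex of the two partners and the product.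

Each number in a solvent rests on single points at the gas-phase geometries, in electronic energy at B3LYP-D3(BJ)/def2-SVP, and is set against the gas phase; the barrier is counted from the complex of the two partners; up to 0.5 kcal/mol counts as about the same.

For this saddle point the calculation gives a barrier of 21.8 kcal/mol in the gas phase.

With the conductor-like model, acetonitrile lowers the barrier by 0.2 kcal/mol; toluene lowers it by 0.1 kcal/mol: both count as about the same as in the gas phase.

With SMD, acetonitrile lowers the barrier by 0.6 kcal/mol; toluene lowers it by 0.8 kcal/mol.

The two continuum models part most for toluene: SMD gives a barrier 0.7 kcal/mol lower than the conductor-like model.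

C2 is the one carbon of the product's pyranone ring that bears a hydrogen.

Charges are IAO charges.

The labelled atoms are O6, C9 and C2 of the ketene unit, the carbonyl pair C10 and O8, and the two alkyne carbons C1 and C4, and the bonds that change at them are O8-C1, C9-C4, C10-C2, O8-C10, C2-C9, C1-C4 and O6-C9, the last of which is drawn as a double bond on both sides and changes only in its computed bond order.

The labelled atoms bear about as much charge, whatever its sign, at the transition state as at the reactant end of the path.

Take 100 steps computed alike whose labelled atoms bear about as much charge, signs aside, at the transition state: acetonitrile in the conductor-like model lowers the barrier in 46 of them, leaves it about the same in 36 and raises it in 18; this step is among the 36 with about the same barrier; in SMD acetonitrile lowers this step's barrier.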